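What the forecaster could see: the structures, the bonds that change, the level, the medium and the question asked. What it could not see: any number from the calculation, so no energy, no length and no bond order.

Here is the step as drawn: `C[S@@:6](=[O:8])[C:2](C)(C)[CH2:4]c1ccco1>>C[S:6][OH:8].C[C:2](C)=[CH:4]c1ccco1`. As drawn, from left to right, this step is a sulfoxide syn elimination.

Reading the drawing: S6 carries a methyl group, O8 and C2. C2 carries two methyl groups and is bonded to C4. C4 carries H4 and a furan ring. H4-O8 forms, H4-C4 breaks and C2-S6 breaks. C4-C2 rises to a double bond, and S6-O8 drops to a single bond. One product holds S6, O8 and H4, and the other holds C2 and C4 with the furan ring.

The forecaster pictured O8 as an internal base taking H4 off C4 in the same event that cleaves C2-S6. The forecaster argued that the two methyl groups on C2 would weaken C2-S6. It reasoned that the new alkene would be trisubstituted. The forecaster thought the furan ring on C4 would spread out the character developing at C4 when H4 departs. It also expected the product alkene to be conjugated with the furan. Both effects should put the barrier below that of a plain alkyl sulfoxide.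

For the transition state, the hydrogen transfer should sit near its middle. The forecaster expected H4-C4 to be stretched but unbroken. It expected H4-O8 to be formed already though longer than in the product. The forecaster concluded that a transfer placed like this would mean a central transition state.

Now the energy. Unless something else is named, an energy here is an electronic energy at ωB97X-D/def2-TZVP on geometries from B3LYP-D3(BJ)/def2-SVP in the gas phase and a barrier is counted from the minimum at the reactant end of the path. One set of structures, the saddle point and the minima on both sides as optimised at B3LYP-D3(BJ)/def2-SVP, gives a barrier in electronic energy above the minimum at the reactant end of the path in the gas phase of 18.3 kcal/mol at B3LYP-D3(BJ)/def2-SVP, 28.6 kcal/mol at M06-2X/def2-TZVP, 26.4 kcal/mol at PBE0-D3(BJ)/def2-TZVP, 25.7 kcal/mol at ωB97X-D/6-311+G(d,p) and 30.2 kcal/mol at ωB97X-D/def2-TZVP. The blind forecast of 24.0 kcal/mol for the barrier in electronic energy above the minimum at the reactant end of the path at ωB97X-D/def2-TZVP//B3LYP-D3(BJ)/def2-SVP in the gas phase came out 6.2 kcal/mol too low. For the step as a whole the calculation puts down a 6.2 kcal/mol reaction energy between the minima at the two ends of the path, in electronic energy at ωB97X-D/def2-TZVP//B3LYP-D3(BJ)/def2-SVP in the gas phase.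

Next, the geometry, starting with the hydrogen on its way off carbon. The optimised structures have an H4-C4 distance of 1.11 Å at the reactant end of the path and an H4-C4 distance of 1.34 Å at the transition state. The forecast of 1.35 Å for H4-C4 came out 0.01 Å too long, which counts as a hit.

On the oxygen side, the saddle point has an H4-O8 distance of 1.28 Å, and the other end of the path has an H4-O8 distance of 0.98 Å at the product end of the path. The blind forecast of 1.25 Å for H4-O8 at the transition state came out 0.03 Å too short, which counts as a hit.

The carbon-sulfur bond is the one left to look at: it stands at a C2-S6 distance of 1.91 Å at the reactant end of the path, and then at a C2-S6 distance of 2.41 Å at the transition state. The four atoms around the transfer are described by an angle H4-C4-C2-S6 of -10° at the transition state.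

Lengths alone leave the bonds hard to compare, so on to electrons. Bond orders are Wiberg bond orders in the IAO basis and charges are IAO charges, at B3LYP-D3(BJ)/def2-SVP. The saddle point carries H4-O8 with a bond order of 0.41 at the transition state, H4-C4 with a bond order of 0.47 and C2-S6 with a bond order of 0.41. The bond order of H4-C4 at the transition state, 0.47, is larger than that of C2-S6, 0.41. The carbon-carbon link between the two substituted centres stands as C4-C2 with a bond order of 1.26 at the transition state.

Charges, each atom in its pair of points. Sulfur goes with S6 with a charge of 1.00 e at the reactant end of the path and S6 with a charge of 0.63 e at the transition state. Its oxygen goes with O8 with a charge of -0.87 e at the reactant end of the path and O8 with a charge of -0.70 e at the transition state. The migrating atom has H4 with a charge of 0.17 e at the reactant end of the path and H4 with a charge of 0.24 e at the transition state. On the carbon side there is C2 with a charge of -0.06 e at the reactant end of the path and C2 with a charge of 0.07 e at the transition state, and its neighbour has C4 with a charge of -0.28 e at the reactant end of the path and C4 with a charge of -0.31 e at the transition state.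

Now how far each bond has come. H4-O8 has covered 48% of the way to its product bond order; H4-C4 has covered 50% of the way to its product bond order; C2-S6 has covered 48% of the way to its product bond order. H4-C4 and H4-O8 are about equally far along at the transition state, and C2-S6 and H4-O8 are about equally far along at the transition state. Along the path H4-C4 and H4-O8 change together. The three forming and breaking bonds have made 49% of their change in bond order on average at the transition state, and the structure has a synchronicity of 0.99 at the transition state. The path has a single stage. On the look of the saddle point, the blind forecast that the transition state would be central holds: the transition state is central.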